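Start with the groups, as you would at the board. On the azide, `C[Si](C)(C)[N:1]=[N+:9]=[N-:3]`, a silicon atom carrying three methyl groups sits directly on N1, and beyond N1 the chain runs through N9, with its formal positive charge, to N3, with its formal negative charge. On the alkyne, `CO[C:6]#[CH:4]`, a methoxy group sits on C6 through its oxygen, and C4 carries one hydrogen. Written out with its labels, the reaction is `C[Si](C)(C)[N:1]=[N+:9]=[N-:3].CO[C:6]#[CH:4]>>CO[c:6]1[n:1]([Si](C)(C)C)[n:9][n:3][cH:4]1`. The step drawn here, read from left to right, is a 1,3-dipolar cycloaddition of an azide to an alkyne.

What does each partner bring? The azide brings a chain of three nitrogens, N1, N9 and N3, joined by two bonds drawn double. The alkyne brings two carbons, C6 and C4, joined by a triple bond. Which end meets which? Read the labels: N1, the nitrogen with the silicon group, bonds to C6, the carbon with the methoxy group, and N1-C6 is a new bond. At the other end N3 bonds to C4, the carbon with the hydrogen, and N3-C4 is the other new bond. Two bonds form, then. Does anything break? Nothing does as drawn: N1-N9, N9-N3 and C6-C4 all stay in place, each now as a bond of the ring. What is new in the product is a five-membered ring of three nitrogens and two carbons, with no formal charges left on it. N1 now bears the silicon group and two ring bonds, C6 bears the methoxy group and two ring bonds, C4 keeps its hydrogen, and N9 and N3 bear no group at all.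

Both barriers are electronic energies in the gas phase, counted from the separated molecules, on geometries from B3LYP-D3(BJ)/def2-SVP. 21.0 kcal/mol at B3LYP/def2-SVP, 15.0 kcal/mol at B3LYP-D3(BJ)/def2-SVP: this step's barrier moves by -6.0 kcal/mol between the two. Among the 125 steps of its class computed alike the median move is -6.6 kcal/mol; between -8.0 kcal/mol and -5.2 kcal/mol lie eight of ten: this step lies inside that span. What to allow for on a next step of this class computed alike: 1.4 kcal/mol around the barrier at B3LYP/def2-SVP with the class's median added, as in eight of ten or more of these steps. Held against this step: the sum, 14.4 kcal/mol, lies 0.6 kcal/mol from the barrier at B3LYP-D3(BJ)/def2-SVP, 15.0 kcal/mol: inside the allowance.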